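The bonds to make and break in `CO/[CH:7]=[CH:4]\[O:2][CH2:9][CH:5]=[CH2:3]>>CO[C@@H:7]([CH2:3][CH:5]=[CH2:9])[CH:4]=[O:2]` are these: C7-C3 forms and O2-C9 breaks. Read the starting material along its chain. A methoxy group stands on C7, C7 is double-bonded to C4, C4 carries O2, and O2 carries the methylene carbon C9. C9 is joined to C5, and C5 is double-bonded to the end methylene C3. So O2 is an ether oxygen holding two parts together: a two-carbon alkene with the methoxy group on it, and a three-carbon allyl group. The two carbons that have to meet are the outer ends of those parts, C7 and C3. C3 is a bare methylene end, and C7 is the carbon with the methoxy group. In the calculation, the saddle point has the six reacting atoms, C7, C4, O2, C9, C5 and C3, in a ring with a chair shape.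

Now the rest of the bookkeeping. O2 stays on C4 when it leaves C9, and C4-O2 rises to a double bond, so C4 becomes an aldehyde carbon. C7-C4 drops to a single bond, and C7 in the product carries a hydrogen, the methoxy group, the aldehyde carbon C4 and the new neighbour C3. On the allyl side, C5-C3 drops to a single bond and C9-C5 rises to a double bond. The allyl group has turned end for end: C9, once bonded to oxygen, is the bare methylene end in the product, and C3, once the bare end, is the carbon tied to C7. Of the six bonds that change, one forms, one breaks and four change order, all in the same step.

How high is the pass for all of this? Each number in a solvent rests on single points at the gas-phase geometries, in electronic energy at B3LYP-D3(BJ)/def2-SVP, and is set against the gas phase; the barrier is counted from the minimum at the reactant end of the path; up to 0.5 kcal/mol counts as about the same. The calculation gives this step a barrier of 23.1 kcal/mol in the gas phase. C7 keeps its methoxy group from one side of the reaction to the other. The conductor-like model lowers the barrier by 0.3 kcal/mol in acetonitrile and lowers it by 0.2 kcal/mol in toluene: both count as about the same as in the gas phase. SMD lowers the barrier by 0.4 kcal/mol in acetonitrile and lowers it by 0.5 kcal/mol in toluene: both count as about the same as in the gas phase. For each solvent the two continuum models, the conductor-like one and SMD, give barriers within 0.5 kcal/mol of each other. By charge is meant the IAO charge. The labelled atoms are the six of the chain from C7 to C3, namely C7, C4, O2, C9, C5 and C3, and at them C7-C3 forms, O2-C9 breaks, C4-O2 and C9-C5 rise to double bonds, and C7-C4 and C5-C3 drop to single bonds. Signs aside, the labelled atoms bear 0.25 e more charge at the transition state than at the reactant end of the path. Of every 100 steps computed alike whose labelled atoms bear over 0.10 e more charge, signs aside, at the transition state, acetonitrile in the conductor-like model lowers the barrier in 64, leaves it about the same in 20 and raises it in 16: this step is one of the 20 with about the same barrier; in SMD acetonitrile leaves this step's barrier about the same.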